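Let us start at the reactant end, with every bond still as drawn. We have `CC(C)[N+:1](N)([O-:9])[CH3:8]` on the board. N1 carries four substituents: the isopropyl group, the amino group, the methyl carbon C8 and the oxide oxygen O9. N1 bears the formal positive charge and O9 the formal negative one, and the two are directly bonded. The product is `CC(C)[N:1](N)[O:9][CH3:8]`. There the methyl group stands on oxygen, N1 has three substituents, and both formal charges are gone.

Reading one drawing against the other, we find two bonds that change. C8-N1 breaks. C8-O9 forms. The bond from N1 to O9 is drawn single on both sides, and the isopropyl and amino groups stay where they are. The methyl carbon moves from one atom to its direct neighbour, so C8, N1 and O9 are the three atoms we keep our eyes on.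

What do we want to know? How high does the energy go while the methyl group is in transit? Where on the path does the transition state lie? How far from N1 and from O9 does C8 stand at the points we look at, and what bonding does it have to each?

We need two conventions for that. For the energies, the level is B3LYP-D3(BJ)/def2-SVP in the gas phase and the energies are given in electronic energy, unless something else is named; a barrier is counted from the minimum at the reactant end of the path. For the bonding, the bond orders are of Wiberg's kind, in the IAO basis.

Now we walk along the path. As to its shape, the path has a single stage. We stop at a point on the reactant side and look at the two distances from C8, one to nitrogen and one to oxygen: at 24% of the stretch of the path in which the bonds change the electronic energy at B3LYP-D3(BJ)/def2-SVP in the gas phase is 59.1 kcal/mol above the minimum at the reactant end of the path, with C8-O9 at 1.89 Å (bond order 0.31), C8-N1 at 1.73 Å (0.63).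

Next we ask for the top. On its place, the transition state lies at 32% of the stretch of the path in which the bonds change. By the bonding measure, judged by how far the bond changes have come, the transition state is central. For each bond we can also ask where its own midpoint falls. For the nitrogen side, C8-N1 is half changed at 37% of the stretch of the path in which the bonds change. For the oxygen side, C8-O9 is half changed at 41% of that stretch.

How high is that top? The calculation finds a 59.9 kcal/mol barrier in electronic energy above the minimum at the reactant end of the path at B3LYP-D3(BJ)/def2-SVP in the gas phase. On the same geometries the second method returns a 61.5 kcal/mol barrier in electronic energy above the minimum at the reactant end of the path at ωB97M-V/def2-TZVP//B3LYP-D3(BJ)/def2-SVP in the gas phase.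

Beyond the top we look at the same three atoms once again, now on the product side. The things to read are the grip of O9 on the methyl carbon, what remains between C8 and N1, and the energy that goes with them: at 73% of the stretch of the path in which the bonds change the electronic energy at B3LYP-D3(BJ)/def2-SVP in the gas phase is 40.5 kcal/mol above the minimum at the reactant end of the path, with C8-O9 at 1.67 Å (bond order 0.84), C8-N1 at 1.90 Å (0.13).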